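The frontier orbitals of the two molecules offer a starting point for the reaction `CC(C)(c1c(F)c(F)c(F)c(F)c1F)[C:2]#[CH:5].Cl[B:1](Cl)[Cl:9]>>CC(C)(c1c(F)c(F)c(F)c(F)c1F)/[C:2](=[CH:5]/[B:1](Cl)Cl)[Cl:9]`, in which partner A is `[CH:5]#[C:2]C(C)(C)c1c(F)c(F)c(F)c(F)c1F`, which bears C2 and C5, and partner B is `Cl[B:1](Cl)[Cl:9]`, which bears B1 and Cl9. On the side of the alkyne, the calculation places the HOMO of partner A at -7.2 eV at B3LYP-D3(BJ)/def2-SVP and the LUMO of partner A at -1.1 eV at B3LYP-D3(BJ)/def2-SVP. Opposite these stand the HOMO of partner B at -8.6 eV at B3LYP-D3(BJ)/def2-SVP and the LUMO of partner B at -1.5 eV at B3LYP-D3(BJ)/def2-SVP. Two pairings of a filled orbital on one molecule with an empty orbital on the other are open. Setting them side by side, the gap from the HOMO of partner A to the LUMO of partner B at B3LYP-D3(BJ)/def2-SVP, 5.7 eV, is smaller than the gap from the HOMO of partner B to the LUMO of partner A at B3LYP-D3(BJ)/def2-SVP, 7.5 eV. That leaves a question for further on: which atoms give up electron density as the step proceeds?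

As drawn, from left to right, this step is a haloboration of an alkyne, boron and the halogen adding to one side over four centres.

Read from the drawing, the alkyne is terminal: C5 carries one hydrogen, and C2 carries a carbon with two methyl groups and a benzene ring bearing five fluorine atoms. Boron begins with three chlorine atoms and ends with two. Two bonds form, C5-B1 and C2-Cl9, and one breaks, B1-Cl9, while the triple bond C5-C2 ends as a double bond. Boron lands on the terminal carbon and the chlorine on the inner one. The drawing leaves several matters open. How far apart do these atoms stand at the transition state? Has the bond from boron to C5 come as far as the transfer of Cl9 to C2? How high is the barrier, and where does the step end?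

In the optimised saddle point, which has a single imaginary frequency of 214i cm-1, the calculation finds lengths of 1.66 Å for C5-B1 and 2.50 Å for C2-Cl9 and 1.95 Å for B1-Cl9 at the transition state. For comparison, the bond that breaks begins as B1-Cl9 measuring 1.75 Å at the reactant end of the path, and the new bonds end as C5-B1 measuring 1.54 Å at the product end of the path and C2-Cl9 measuring 1.75 Å. Here bond orders are Wiberg bond orders in the IAO basis and charges are IAO charges, at B3LYP-D3(BJ)/def2-SVP. How far has each bond travelled by that point? C5-B1 stands at 67% of its change in bond order at the transition state, C2-Cl9 stands at 21% of its change in bond order and B1-Cl9 stands at 35% of its change in bond order. Put as a plain ranking of the two new bonds, at the transition state, C2-Cl9 is less advanced than C5-B1. The three forming and breaking bonds have made 41% of their change in bond order on average at the transition state, and this is a central transition state. The calculation also assigns a synchronicity of 0.68 at the transition state. Which bond carries the motion across the saddle point? C2-Cl9 makes up 79% of the stretching of the three forming and breaking bonds in the imaginary mode.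

Now the charges, which return to the question left open by the orbitals. The inner alkyne carbon shows a charge of -0.03 e on C2 at the reactant end of the path and then a charge of 0.22 e on C2 at the transition state. The migrating chlorine shows a charge of -0.04 e on Cl9 at the reactant end of the path and then a charge of -0.19 e on Cl9 at the transition state. Boron shows a charge of 0.10 e on B1 at the reactant end of the path and then a charge of 0.10 e on B1 at the transition state.

For the energies that now enter, the setting, unless another is named: enthalpy, ωB97M-V/def2-TZVP//B3LYP-D3(BJ)/def2-SVP, the gas phase, with a barrier measured from the complex of the two partners. The climb comes out as a barrier of 16.8 kcal/mol at ωB97M-V/def2-TZVP//B3LYP-D3(BJ)/def2-SVP in the gas phase, in enthalpy, above the complex of the two partners. What does it cost, in electronic energy, to bend each partner into its shape at the saddle point? Here the electronic distortion energy of partner A at B3LYP-D3(BJ)/def2-SVP in the gas phase, 18.8 kcal/mol, is smaller than that of partner B, 30.7 kcal/mol. Against that cost stands an electronic interaction energy of -42.9 kcal/mol between the two distorted partners at the transition state at B3LYP-D3(BJ)/def2-SVP in the gas phase. The 18.8 kcal/mol of electronic energy to distort partner A, the 30.7 kcal/mol of electronic energy to distort partner B and the electronic interaction energy of -42.9 kcal/mol between them add up to the barrier of 6.6 kcal/mol in electronic energy above the separated molecules at B3LYP-D3(BJ)/def2-SVP in the gas phase. The step closes with a -12.6 kcal/mol reaction energy at ωB97M-V/def2-TZVP//B3LYP-D3(BJ)/def2-SVP in the gas phase, in enthalpy, between the minima at the two ends of the path.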